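The joint to watch in each drawing is a carbonyl carbon and the nitrogen bonded to it, and your question was how the barriers for turning that joint rank. The step, each time, is a rotation about the carbon-nitrogen bond of an N-aryl amide. Every figure below belongs to one calculation, carried out the same way for all the drawings. Both energies and geometries were taken from OrbMol v2 (a neural network potential). For each case, find the carbonyl oxygen first, then see which nitrogen substituent stands on its side.

Here is case A: `[c:1]1([N:5]([C:3](=[O:4])C(F)(F)F)[CH2:2]C2CC2)c([nH]c2ccccc21)-c1ccccc1`. The carbonyl carbon C3 bears O4 and a trifluoromethyl group, while N5 holds C1 of an indole ring and C2, the methylene of a cyclopropylmethyl group. A phenyl group sits on the indole carbon next to C1. The side of O4 of case A is held by C2 in the first minimum and by C1 in the second minimum. C3-N5 of case A is 1.35 Å in the first minimum, 1.42 Å in the transition state and 1.36 Å in the second minimum. The group joined through N5-C2 of case A turns as well.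

Here is case B: `c1cc(OC)ccc1[CH2:8][N:11]([C:6](=[O:9])/[CH:7]=C/C)[c:10]1cc(OC)c(c(OC)c1)OC`. The carbonyl carbon C6 bears O9 and C7, the start of an alkene chain ending in a methyl group. N11 holds C8, the methylene of a methoxybenzyl group, and C10 of a trimethoxyphenyl ring. In the first minimum C8 of case B stands on the side of O9, and in the second minimum C10 does. C6-N11 of case B goes from 1.38 Å in the first minimum to 1.44 Å in the transition structure and to 1.38 Å in the second minimum. A turn about C7-C6 of case B comes with the motion.

Here is case C: `c1cc(ccc1)[C@H]1C([C:14]([NH:16][c:18]2[nH:17]cc(n2)-c2ccccc2)=[O:15])=[N:12]NC1`. The carbonyl carbon C14 bears O15 and a ring carbon double-bonded to N12, in a partly saturated ring that also carries a phenyl group. N16 holds H16 and C18 of an imidazole ring, and that ring has H17 on a nitrogen bonded to C18 and a phenyl group on its far side. C18 and H16 of case C trade places: C18 is on the side of O15 in the first minimum, H16 in the second minimum. At the transition state C14-N16 of case C comes to 1.45 Å; it is 1.36 Å in the first minimum and 1.37 Å in the second minimum. A turn about N16-C18 of case C comes with the motion. Where does H17 point along the way? The distance H17···O15 of case C reads 3.5 Å at the transition state, against 2.1 Å in the first minimum and 4.3 Å in the second minimum. The distance H17···N12 of case C reads 3.4 Å in the transition structure, against 5.0 Å in the first minimum and 1.9 Å in the second minimum.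

Now for the energies, and one word on where they come from. The potential was built to copy ωB97M-V/def2-TZVPD. How, then, do the barriers rank? Barriers count from the first minimum, in gas-phase electronic energy. The calculation yields a 17.3 kcal/mol barrier for case A. Each barrier comes from one starting conformer only. The second minimum of case A sits 2.0 kcal/mol above the first. The second drawing needs a 12.0 kcal/mol barrier for case B. The end of case B lies 4.7 kcal/mol above the start. The last drawing demands a climb of 23.7 kcal/mol to the saddle point for case C. The end of case C lies 8.2 kcal/mol above the start.

Set side by side, the answer to your question reads as follows. From the lowest barrier to the highest the order is case B, case A, case C. Keep the whole of each drawing in view when you read that order. The molecules differ in more than the groups beside the axis. Hold on to the route as well. Each molecule has a single computed saddle point here, and others may exist.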